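On the left of `C[C:8](Cl)=[C:9]=O.CC(C)[C:3](C)=[C:1]=O>>CC(C)[C@@:3]1(C)[C:9](=O)[C@:8](C)(Cl)[C:1]1=O`, a methyl group and a chlorine atom sit on C8, and a methyl group and an isopropyl group sit on C3. The step drawn here, read from left to right, is a [2+2] cycloaddition of two ketenes to a cyclobutane-1,3-dione.

What is each molecule? `C[C:8](Cl)=[C:9]=O` is a ketene with C9 as its central carbon: C9 is double-bonded to oxygen and to C8, and C8 carries the methyl group, the chlorine atom and no hydrogen. `CC(C)[C:3](C)=[C:1]=O` is a ketene with C1 as its central carbon: C1 is double-bonded to oxygen and to C3, and C3 carries the methyl group and the isopropyl group. The branching carbon of that isopropyl group, with its two methyl groups and one hydrogen, is bonded directly to C3.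

Which atoms join? C8 meets C1, and C8-C1 forms as a new bond. C3 meets C9, and C9-C3 forms as a new bond. Two bonds form, each between the substituted end carbon of one ketene and the central carbon of the other.

What becomes of the carbon-carbon double bonds? C8-C9 drops to a single bond, and C3-C1 drops to a single bond. The two carbon-oxygen double bonds remain as drawn, and the chlorine atom stays on C8.

What is new in `CC(C)[C@@:3]1(C)[C:9](=O)[C@:8](C)(Cl)[C:1]1=O`? A four-membered carbon ring runs C3, C9, C8, C1. C9 and C1 are now ketone carbons, each bonded to two ring carbons. C8 bears the methyl group, the chlorine atom and two ring bonds, and C3 bears the methyl group, the isopropyl group and two ring bonds, at the opposite corner of the ring. The drawing assigns a configuration at both C3 and C8.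

Geometries from B3LYP-D3(BJ)/def2-SVP; on them electronic energies in the gas phase, barriers from the separated molecules. Between B3LYP-D3(BJ)/def2-SVP and ωB97M-V/def2-TZVP this step's barrier moves by +6.1 kcal/mol: from 15.9 kcal/mol to 22.0 kcal/mol. Among the 99 steps of its class computed alike the median move is +4.6 kcal/mol; between +3.6 kcal/mol and +5.9 kcal/mol lie eight of ten: this step lies over the upper end of that span. In eight of ten or more of these steps the class's median, added to the barrier at B3LYP-D3(BJ)/def2-SVP, gave the barrier at ωB97M-V/def2-TZVP to within 1.3 kcal/mol: on a next step of the class computed alike allow for that much. On this step itself 15.9 kcal/mol with the median added gives 20.5 kcal/mol, 1.5 kcal/mol from the 22.0 kcal/mol at ωB97M-V/def2-TZVP: outside that allowance.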